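`C[Si](C)(C)C/[CH:8]=[CH:3]/[CH2:1][O:5][CH:2]=[CH2:7]`

A: Start with the ring of six reacting atoms at the saddle point: C1, C3, C8, C7, C2 and O5. In the reactant `C[Si](C)(C)C/[CH:8]=[CH:3]/[CH2:1][O:5][CH:2]=[CH2:7]` five of the six links are already bonds. The open side lies between C7 and C8.

B: And what changes around that ring?

A: C7-C8 forms and O5-C1 breaks. C2-O5 rises to a double bond, which gives the aldehyde, and C1-C3 rises to a double bond, which gives the terminal vinyl group. C7-C2 drops to a single bond, and C3-C8 drops to a single bond. The product is `C[Si](C)(C)C[C@@H:8]([CH2:7][CH:2]=[O:5])[CH:3]=[CH2:1]`.

B: The trimethylsilylmethyl group, where does it end up?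

A: It stays on C8, the carbon that takes the new bond and becomes a stereocentre.

B: Which shape does the ring take at the saddle point?

A: A boat.

B: Where were the geometries found?

A: The saddle point and the minima on both sides were optimised at B3LYP-D3(BJ)/def2-SVP; each of the remaining levels is a single point on those structures.

B: Then the open questions. How high is the barrier at the level of the geometries? What do the other levels give for it? And what is the share of the dispersion term?

A: The convention comes ahead of any energy: barriers are counted from the reactant at its lowest located minimum; unless something else is named they are given in electronic energy, in the gas phase, at B3LYP-D3(BJ)/def2-SVP. For this rearrangement, the barrier in electronic energy above the reactant at its lowest located minimum in the gas phase, always with the saddle point and the minima on both sides as optimised at B3LYP-D3(BJ)/def2-SVP, comes to 30.6 kcal/mol at B3LYP-D3(BJ)/def2-SVP, 32.5 kcal/mol at B3LYP/6-31G(d), 34.0 kcal/mol at B3LYP/def2-SVP, 29.0 kcal/mol at B3LYP-D3(BJ)/def2-TZVP and 38.5 kcal/mol at M06-2X/def2-TZVP.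

B: And the reaction energies, in the same order of levels?

A: The optimisation level has a reaction energy in electronic energy between the separate, relaxed molecules of the two sides at B3LYP-D3(BJ)/def2-SVP in the gas phase that comes to -12.4 kcal/mol. Next stands a reaction energy in electronic energy between the separate, relaxed molecules of the two sides at B3LYP/6-31G(d)//B3LYP-D3(BJ)/def2-SVP in the gas phase that comes to -10.5 kcal/mol. Then comes a reaction energy in electronic energy between the separate, relaxed molecules of the two sides at B3LYP/def2-SVP//B3LYP-D3(BJ)/def2-SVP in the gas phase that comes to -9.4 kcal/mol. With the triple-zeta basis there is a reaction energy in electronic energy between the separate, relaxed molecules of the two sides at B3LYP-D3(BJ)/def2-TZVP//B3LYP-D3(BJ)/def2-SVP in the gas phase that comes to -12.1 kcal/mol. The remaining level yields a reaction energy in electronic energy between the separate, relaxed molecules of the two sides at M06-2X/def2-TZVP//B3LYP-D3(BJ)/def2-SVP in the gas phase that comes to -10.8 kcal/mol.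

B: Now the shifts of the barrier against the level of the geometries.

A: Taking the levels in turn, set against B3LYP-D3(BJ)/def2-SVP, B3LYP/6-31G(d)//B3LYP-D3(BJ)/def2-SVP raises the barrier, counted from the reactant at its lowest located minimum, by 1.9 kcal/mol, both in electronic energy in the gas phase. As for the dispersion term, at B3LYP-D3(BJ)/def2-SVP, in electronic energy, the D3(BJ) dispersion term lowers the barrier, counted from the reactant at its lowest located minimum, by 3.4 kcal/mol. With the same functional and dispersion term, set against B3LYP-D3(BJ)/def2-SVP, B3LYP-D3(BJ)/def2-TZVP//B3LYP-D3(BJ)/def2-SVP lowers the barrier, counted from the reactant at its lowest located minimum, by 1.6 kcal/mol, both in electronic energy in the gas phase.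

B: And the other functional?

A: There, set against B3LYP-D3(BJ)/def2-SVP, M06-2X/def2-TZVP//B3LYP-D3(BJ)/def2-SVP raises the barrier, counted from the reactant at its lowest located minimum, by 7.9 kcal/mol, both in electronic energy in the gas phase.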